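I start with the groups that sit on the metal in this step: `[Rh+2:4]<-1<-2<-3<-4(<-[c]5(C)[c]1(C)[c-]2(C)[c]4([c]35C)C)(<-[n:6]1c([NH:2]C2CCCCC2)cc(C2CC2)nc1-c1[cH:3]cccn1)[O:1]C(C)=[O:7]>>[Rh+2:4]<-1<-2<-3<-4<-5([c:3]6cccnc6-c6nc(cc([NH:2]C7CCCCC7)[n:6]56)C5CC5)(<-[c]5(C)[c]4([c-]1(C)[c]3([c]52C)C)C)<-[O:1]=C(C)[OH:7]`. The ligands on Rh4 at the start include pentamethylcyclopentadienyl and acetate. N6 of the pyrimidine holds Rh4 too. A neural network potential named OrbMol v2 gave the energies and coordinates. An arrow marks a ligand atom that lends electrons to the metal, and neighbouring carbons with arrows are held side-on as one unit. At the start C3 is within reach of Rh4, a contact that is not drawn. In the drawing Rh4-C3 and H3-O7 form while C3-H3 breaks. The step is a metalation of an aromatic carbon by rhodium, with the proton passed to a bound carboxylate. I see the pyridine ring on the carbon next to N6, with C3 carrying H3. On the other side of N6, an amino nitrogen carries H2 and a cyclohexyl group. The start is the form with one carboxylate arm free, and the cost of getting there from the chelate is left out. The complex is a cation with one charge, treated without a counterion.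

The forecaster saw the kind of step, the drawing and a short note on the start, and no number. The forecaster reasoned that the electron-rich ring ligand and the hold of N6 put the pyridine C3-H3 bond within reach of a chelate ring, and that the prepared start, with O7 free to swing toward H3, had largely paid the usual costly steps. H2 probably formed a hydrogen bond to the acetate in the start, which stabilised the reactant and might add a little to the barrier, though the pull on the oxygen might partly survive at the saddle. The electron-poor pyridine carbon made H3 fairly acidic, and the cationic metal polarised the bond, both favouring transfer to the carboxylate. The forecaster pictured a saddle with the metal-carbon bond almost formed, the carbon-hydrogen bond clearly stretched, and the proton roughly midway but still nearer carbon. It then committed to a figure for each distance and for the barrier, judged lower than one counted from a chelated resting state.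

Now I look at what the calculation found. At the saddle point Rh4-C3 reads 2.21 Å; it is 2.61 Å in the first minimum and 2.04 Å in the second minimum. For Rh4-C3 in the transition state the guess stood at 2.20 Å, 0.01 Å too short. I follow the moving hydrogen. C3-H3 goes from 1.08 Å in the first minimum to 1.34 Å at the saddle point. For C3-H3 in the transition state the forecast came to 1.35 Å, 0.01 Å too long. At the transition state H3-O7 is 1.32 Å, in the second minimum 0.99 Å. At the saddle point the angle C3-H3-O7 comes to 166°. Then I check the acetate and its neighbour. At the transition state the distance H2···O1 stands at 2.1 Å; it is 2.0 Å in the first minimum and 2.4 Å in the second minimum. At the saddle point Rh4-O1 measures 2.12 Å; it is 2.07 Å in the first minimum and 2.18 Å in the second minimum. I turn to the energies. OrbMol v2 aims to copy ωB97M-V/def2-TZVPD; a small network trained at this level on like steps corrected the electronic energies. Electronic energies include no zero-point energy, and a hydrogen moves in this step. Counting starts at the first minimum, in gas-phase electronic energy. The path passes a saddle point 12.5 kcal/mol above the start. One starting conformer stands behind the barrier. The guess of 12.0 kcal/mol for the barrier lay 0.5 kcal/mol too low. The step ends 1.0 kcal/mol below its start.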